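`CCO/[C:5]([C:1](CC)=[O:2])=[C:6](\C)[O:9][C:8](C)=O>>CCO/[C:5](=[C:1](\CC)[O:2][C:8](C)=O)[C:6](C)=[O:9]`

`CC[C:1](=[O:2])/[C:5](c1ccoc1)=[C:6](/C)[O:9][C:8](C)=O>>CC/[C:1]([O:2][C:8](C)=O)=[C:5](\c1ccoc1)[C:6](C)=[O:9]`

Taken from left to right as drawn, the one reaction is a 1,5-shift of an acyl group between the two oxygens of an enol ester of a 1,3-dicarbonyl compound and so is the other.

The single change between the two structures is the group on C5: the ethoxy member carries an ethoxy group there, attached through its oxygen atom, and the 3-furyl member carries a 3-furyl group, attached through a carbon atom of the furan ring. On the left-hand side of each reaction, C5 is double-bonded to C6, and C6 bears a methyl group and O9, which carries the acetyl group through C8. C5 also bears C1, a ketone carbon with an ethyl group and a double bond to O2. On the right-hand side, O2 carries the acetyl group, C1 is the enol carbon with the ethyl group, and C6 is the ketone carbon with the methyl group. In both members O2-C8 is the new bond and O9-C8 is lost. C1-C5 rises to a double bond, and so does C6-O9. O2-C1 drops to a single bond, and so does C5-C6. The varied group stands on C5, an atom whose bonds change, on both sides: on the left-hand side C5 is a carbon of the C5-C6 double bond, and on the right-hand side a carbon of the C1-C5 double bond. C1 and C6 lie next to C5; O2, O9 and C8 lie further off.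

The four reaction energies are electronic energies, computed for the gas phase; lower means more negative or less positive, and a lower member is named only where the two differ by more than 1.0 kcal/mol; the structures of reactants and products were optimised once, at B3LYP-D3(BJ)/def2-SVP, and both levels use them; a reaction energy is, for both members, the difference between the reactant and the product, each at its lowest located minimum, left-hand side subtracted from right-hand side.

The reaction energies at B3LYP/def2-SVP are 2.3 kcal/mol (the ethoxy member) and 1.1 kcal/mol (the 3-furyl member); the two differ by 1.2 kcal/mol, with the 3-furyl member the lower.

At B3LYP-D3(BJ)/def2-SVP, 0.1 kcal/mol is computed as the reaction energy of the ethoxy member, 0.1 kcal/mol as that of the 3-furyl member: to the tenth the two values agree, too close to call.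

The 3-furyl member's reaction energy less the ethoxy member's equals the energy of an exchange on paper, in which the 3-furyl member's reaction runs forwards and the ethoxy member's backwards.

The ethoxy member's reaction energy shifts by -2.2 kcal/mol between B3LYP/def2-SVP and B3LYP-D3(BJ)/def2-SVP; the 3-furyl member's shifts by -1.0 kcal/mol; the difference reads -1.2 kcal/mol at B3LYP/def2-SVP and 0.0 kcal/mol at B3LYP-D3(BJ)/def2-SVP and so changes by 1.2 kcal/mol.

For this class the count runs over 311 pairs, which draw on 235 reactions: one reaction energy shifts by 0.6 kcal/mol and a pair's difference by 0.3 kcal/mol (median sizes); in eight pairs out of ten the difference changes by 1.0 kcal/mol at most; for the 104 pairs that can be ranked at B3LYP/def2-SVP, the ranking at B3LYP-D3(BJ)/def2-SVP is the same in 61, reversed in 2 and too close to call in 41; this pair is part of that count.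

On a further pair from this class, take the difference as it stands at B3LYP/def2-SVP and use that value at B3LYP-D3(BJ)/def2-SVP: eight pairs out of ten stay within 1.0 kcal/mol; the lower member stays the lower in 61 of 104 pairs that can be ranked; single reaction energies are shifted at least twice as much, 0.6 kcal/mol against 0.3 kcal/mol in the median; agreement between the two settings is counted; the accuracy of either level is a separate matter.

Held against that rule, this pair's difference changes by 1.2 kcal/mol, outside the rule's 1.0 kcal/mol; the ranking that can be given at B3LYP/def2-SVP, with the 3-furyl member lower, is too close to call at B3LYP-D3(BJ)/def2-SVP.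

How often such an estimate holds was counted on some computed cases of the class; for further cases it may hold less often.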